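What does "the barrier" of this hydrogen shift mean, and how high is it?

Start with the drawing: `C=C/[CH:5]=[CH:3]\[CH:8]=[CH:7]/[CH2:6]c1ccc(F)cc1>>C=C[CH2:5]/[CH:3]=[CH:8]\[CH:7]=[CH:6]\c1ccc(F)cc1`. C6 carries the hydrogen H6 and a benzene ring with a fluorine para to the chain. C5 stands at the other end of the chain C5, C3, C8, C7, C6, and it carries a vinyl group. H6-C6 breaks and H6-C5 forms. C6-C7 and C8-C3 rise to double bonds, while C7-C8 and C3-C5 drop to single bonds.

As drawn, from left to right, this step is a [1,5]-sigmatropic hydrogen shift.

Before any number, think about what the structures suggest. The forecaster thought the passage would be demanding, because the hydrogen would have to bridge C5 and C6 on two weak bonds. It reasoned that the ring and the vinyl group should stabilize the transition state and lower the barrier somewhat. On the energy balance, the forecaster reasoned that the step would give up the conjugation of the triene. It argued that conjugation with the ring and a new trans double bond at C7-C6 should slightly outweigh that loss, so that the step should run modestly downhill.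

Now to your first question. One saddle point can be quoted as several numbers, all correct, so the convention has to come before the value. Barriers are counted from the reactant at its lowest located minimum; unless something else is named they are given in electronic energy, in the gas phase, at ωB97M-V/def2-TZVP//B3LYP-D3(BJ)/def2-SVP.

Counted that way, the step has a barrier of 39.0 kcal/mol in electronic energy above the reactant at its lowest located minimum at ωB97M-V/def2-TZVP//B3LYP-D3(BJ)/def2-SVP in the gas phase. The blind forecast of 32.0 kcal/mol for the barrier in electronic energy above the reactant at its lowest located minimum at ωB97M-V/def2-TZVP//B3LYP-D3(BJ)/def2-SVP in the gas phase lies 7.0 kcal/mol under the calculated value.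

Next, hold the geometries fixed and change only the method for the energy. With the saddle point and the minima on both sides kept as optimised at B3LYP-D3(BJ)/def2-SVP, the barrier in electronic energy above the reactant at its lowest located minimum in the gas phase comes to 35.9 kcal/mol at B3LYP-D3(BJ)/def2-SVP, 39.2 kcal/mol at M06-2X/def2-TZVP, 34.9 kcal/mol at PBE0-D3(BJ)/def2-TZVP, 39.1 kcal/mol at ωB97X-D/def2-TZVP and 39.0 kcal/mol at ωB97M-V/def2-TZVP.

Now take each against the method that produced the geometries. In electronic energy in the gas phase, the change from B3LYP-D3(BJ)/def2-SVP to M06-2X/def2-TZVP//B3LYP-D3(BJ)/def2-SVP raises the barrier, counted from the reactant at its lowest located minimum, by 3.3 kcal/mol. Next, in electronic energy in the gas phase, the change from B3LYP-D3(BJ)/def2-SVP to ωB97X-D/def2-TZVP//B3LYP-D3(BJ)/def2-SVP raises the barrier, counted from the reactant at its lowest located minimum, by 3.2 kcal/mol. And for the third, in electronic energy in the gas phase, the change from B3LYP-D3(BJ)/def2-SVP to PBE0-D3(BJ)/def2-TZVP//B3LYP-D3(BJ)/def2-SVP moves the barrier, counted from the reactant at its lowest located minimum, by 1.0 kcal/mol, which counts as about the same.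

Solvent comes last, with two continuum models for each of two solvents. Going from the gas phase to a conductor-like polarizable continuum model of acetonitrile at B3LYP-D3(BJ)/def2-SVP, in electronic energy, moves the barrier, counted from the reactant at its lowest located minimum, by 0.9 kcal/mol, which counts as about the same, and going from the gas phase to the SMD (solvation model based on density) continuum model of acetonitrile at B3LYP-D3(BJ)/def2-SVP, in electronic energy, moves the barrier, counted from the reactant at its lowest located minimum, by 1.0 kcal/mol, which counts as about the same. Turning to the other solvent, going from the gas phase to a conductor-like polarizable continuum model of toluene at B3LYP-D3(BJ)/def2-SVP, in electronic energy, moves the barrier, counted from the reactant at its lowest located minimum, by 0.5 kcal/mol, which counts as about the same, and going from the gas phase to the SMD (solvation model based on density) continuum model of toluene at B3LYP-D3(BJ)/def2-SVP, in electronic energy, moves the barrier, counted from the reactant at its lowest located minimum, by 0.4 kcal/mol, which counts as about the same.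

Finally, where does the step lead?

The calculation finds a reaction energy in electronic energy between the minima at the two ends of the path at ωB97M-V/def2-TZVP//B3LYP-D3(BJ)/def2-SVP in the gas phase that comes to -3.4 kcal/mol. The step also has a reaction energy in electronic energy between the minima at the two ends of the path at B3LYP-D3(BJ)/def2-SVP in the gas phase that comes to -3.7 kcal/mol. It shows as well a reaction energy in electronic energy between the separate, relaxed molecules of the two sides at ωB97M-V/def2-TZVP//B3LYP-D3(BJ)/def2-SVP in the gas phase that comes to 0.5 kcal/mol. The blind forecast of -4.0 kcal/mol for the reaction energy in electronic energy between the separate, relaxed molecules of the two sides at ωB97M-V/def2-TZVP//B3LYP-D3(BJ)/def2-SVP in the gas phase lies 4.5 kcal/mol under the calculated value.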